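Student: the nitroso carbamate `C[CH:1]([N:4]=O)[O:5][C:9](N)=[O:7]` can rearrange in two ways, so which bonds does each way change, and how high is each barrier?

Start with what the drawing shows. With its labels the molecule reads `C[CH:1]([N:4]=O)[O:5][C:9](N)=O`. C1 carries a methyl group, a hydrogen, the nitroso group through N4, and the carbamate oxygen O5. O5 leads on to C9, the carbamate carbon, which bears an amino group and the carbonyl oxygen O7. C1 and C9 are linked only through O5.

Now the fork. Both ways give up the link between C1 and the nitroso nitrogen: C1-N4 breaks on either path. On path 2, written `C[CH:1](O[C:9](N)=[O:7])[N:4]=O>>C[CH:1]1O[C:9]1(N)[O:7][N:4]=O`, C1-C9 forms and closes a three-membered ring with the bridging oxygen. N4-O7 forms as well, and C9-O7 drops to a single bond. The product `CC1OC1(N)ON=O` is one molecule, a ring carbon holding both the amino group and the oxygen-bound nitroso unit. On path 1, written `C[CH:1]([N:4]=O)[O:5][C:9](N)=O>>C[CH:1]=[O:5].N[C:9](=O)[N:4]=O`, C9-N4 forms, C9-O5 breaks, and C1-O5 rises to a double bond. Two molecules leave, `CC=O` and `NC(=O)N=O`. On each path the reacting atoms form a ring of four atoms at the transition state.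

A forecaster who saw only the structures weighed the two ways. The forecaster reasoned that path 1 releases two closed-shell fragments and gains a new carbonyl group. It reasoned that the lone pair on the nitroso nitrogen could reach the carbamate carbon while its old bond gave way. For path 2 the forecaster argued that a good carbonyl would be traded for a small ring and a weak oxygen-nitrogen link, and that the product should therefore lie high above the start. The forecaster expected that path 1 would have the clearly lower barrier, with a definite gap to path 2.

A word on the energies: unless something else is named, an energy here is an electronic energy at ωB97M-V/def2-TZVP on geometries from B3LYP-D3(BJ)/def2-SVP in the gas phase, and a barrier is counted from the minimum at the reactant end of the path. On the ranking of the two barriers, the blind forecast that path 1 would have the lower barrier holds: the barrier in electronic energy above the minimum at the reactant end of the path at ωB97M-V/def2-TZVP//B3LYP-D3(BJ)/def2-SVP in the gas phase on path 2, 76.5 kcal/mol, is higher than that on path 1, 51.4 kcal/mol. As for the distance between them, the blind forecast of 20.0 kcal/mol for the gap by which path 1 would lie below the other, both barriers taken in electronic energy above the minimum at the reactant end of the path at ωB97M-V/def2-TZVP//B3LYP-D3(BJ)/def2-SVP in the gas phase, came out 5.1 kcal/mol too small.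

Stated directly, the barrier in electronic energy above the minimum at the reactant end of the path at ωB97M-V/def2-TZVP//B3LYP-D3(BJ)/def2-SVP in the gas phase of path 2 lies 25.1 kcal/mol above that of path 1. In the verdict of the calculation, path 1 is favoured over path 2, of the paths computed. The ends of the two paths differ too: the reaction energy in electronic energy between the minima at the two ends of the path at ωB97M-V/def2-TZVP//B3LYP-D3(BJ)/def2-SVP in the gas phase on path 1, 22.4 kcal/mol, is lower than that on path 2, 50.0 kcal/mol.

Next, the two saddle points themselves. The optimised structure for path 2 has lengths of 1.67 Å for C1-C9 and 1.90 Å for N4-O7 and 2.36 Å for C1-N4 at the transition state of path 2. Its counterpart shows lengths of 1.81 Å for C9-N4 and 1.90 Å for C9-O5 and 1.55 Å for C1-N4 at the transition state of path 1. Before asking how far each bond has come, one convention is needed: charges are IAO charges and bond orders are Wiberg bond orders in the IAO basis, at B3LYP-D3(BJ)/def2-SVP. For path 2, at the transition state of path 2, C1-N4 is further along than N4-O7, and the transition state of path 2 is late. Turning to path 1, C9-N4 is further along than C1-N4 at the transition state of path 1, and C9-O5 is further along than C1-N4 at the transition state of path 1. In addition, the transition state of path 1 is central.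

The one bond that both paths give up is worth setting side by side: C1-N4 at the transition state of path 1, 1.55 Å, is shorter than that bond at the transition state of path 2, 2.36 Å. Does that distance go along with the barrier in this pair?

In this pair the lower barrier in electronic energy above the minimum at the reactant end of the path at ωB97M-V/def2-TZVP//B3LYP-D3(BJ)/def2-SVP in the gas phase goes with the shorter C1-N4 distance at the transition state.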